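Take the bonds that have to be made and broken in `FC(F)(F)c1ccc([SiH2:6][CH2:7][C:4]#[N:3])cc1>>FC(F)(F)c1ccc([SiH2:6][N:3]=[C:4]=[CH2:7])cc1`: Si6-N3 forms and Si6-C7 breaks. Can you read off the rest for yourself? Look at the left side. Silicon carries two hydrogens and an aryl ring with a trifluoromethyl group at the para position, and its fourth bond goes to C7, a methylene carbon attached to the cyano group. On the right, silicon is bonded to N3, and the chain N3, C4, C7 ends at a terminal methylene group. C7-C4 rises to a double bond. C4-N3 is drawn triple on the left and double on the right. As drawn, from left to right, this step is a 1,3 shift of silicon from carbon to nitrogen in alpha-silyl nitriles.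

What do you want to know about this step? How high is the saddle point between these two structures? What does the step cost from minimum to minimum? And how far does each of those numbers differ from one level of theory to the next?

The saddle point and the minima on both sides were optimised at B3LYP-D3(BJ)/def2-SVP in the gas phase. Every other level you meet here is a single-point calculation on those structures. The setting, unless another is named: electronic energy, B3LYP-D3(BJ)/def2-SVP, the gas phase; a barrier is measured from the reactant at its lowest located minimum.

So how high is the climb? The step has to pass a 54.6 kcal/mol barrier at B3LYP-D3(BJ)/def2-SVP in the gas phase, in electronic energy, above the reactant at its lowest located minimum. And what about the far end of the path? The step closes with an 8.6 kcal/mol reaction energy at B3LYP-D3(BJ)/def2-SVP in the gas phase, in electronic energy, between the reactant and the product, each at its lowest located minimum.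

Now keep the name of the functional and change the basis set: what comes out? The calculation gives a 51.9 kcal/mol barrier at B3LYP-D3(BJ)/def2-TZVP//B3LYP-D3(BJ)/def2-SVP in the gas phase, in electronic energy, above the reactant at its lowest located minimum. The product end of this path comes with a 7.2 kcal/mol reaction energy at B3LYP-D3(BJ)/def2-TZVP//B3LYP-D3(BJ)/def2-SVP in the gas phase, in electronic energy, between the reactant and the product, each at its lowest located minimum. From B3LYP-D3(BJ)/def2-SVP to B3LYP-D3(BJ)/def2-TZVP//B3LYP-D3(BJ)/def2-SVP the barrier, counted from the reactant at its lowest located minimum, falls by 2.7 kcal/mol; both barriers are in electronic energy in the gas phase.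

Next, another basis set again, with the name of the functional in its plain form. What do you read there? The saddle point stands at a 53.8 kcal/mol barrier at B3LYP/6-31G(d)//B3LYP-D3(BJ)/def2-SVP in the gas phase, in electronic energy, above the reactant at its lowest located minimum. For the product end you have a 9.6 kcal/mol reaction energy at B3LYP/6-31G(d)//B3LYP-D3(BJ)/def2-SVP in the gas phase, in electronic energy, between the reactant and the product, each at its lowest located minimum. From B3LYP-D3(BJ)/def2-SVP to B3LYP/6-31G(d)//B3LYP-D3(BJ)/def2-SVP the barrier, counted from the reactant at its lowest located minimum, moves by 0.8 kcal/mol, which counts as about the same; both barriers are in electronic energy in the gas phase.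

Last comes a different functional, with a basis set of its own. What does it say about the same saddle point? Here you find a 56.0 kcal/mol barrier at ωB97X-D/6-311+G(d,p)//B3LYP-D3(BJ)/def2-SVP in the gas phase, in electronic energy, above the reactant at its lowest located minimum. The product end now carries a 12.3 kcal/mol reaction energy at ωB97X-D/6-311+G(d,p)//B3LYP-D3(BJ)/def2-SVP in the gas phase, in electronic energy, between the reactant and the product, each at its lowest located minimum. From B3LYP-D3(BJ)/def2-SVP to ωB97X-D/6-311+G(d,p)//B3LYP-D3(BJ)/def2-SVP the barrier, counted from the reactant at its lowest located minimum, rises by 1.4 kcal/mol; both barriers are in electronic energy in the gas phase.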